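Let us put the step on the board: `O=C1N([C@H](CN(C1)C(=O)c1cc2cc(ccc2[nH]1)OC)C[N:8]1C[C@@H]2[C@@H](CCCC2)C1)Cc1ccccc1.C=C[CH2:6][Br:1]>>C=C[CH2:6][N@@+:8]1(C[C@H]2CN(C(=O)c3cc4cc(OC)ccc4[nH]3)CC(=O)N2Cc2ccccc2)C[C@H]2CCCC[C@H]2C1.[Br-:1]`. Two bonds concern us: N8-C6 forms and C6-Br1 breaks. The change drawn is a substitution of halide by a tertiary amine. In the substrate N8 carries three carbons and no charge; in the product it carries four carbons and a formal positive charge, with C6 as its new neighbour, and Br1 stands alone as bromide. The carbon-carbon double bond of the allyl bromide is drawn unchanged on both sides.

One saddle point belongs to this step, and we want to talk about its height. What kind of energy do we quote? From which zero do we count? How many numbers can one saddle point carry?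

We need a convention before any number: the scale is gas-phase electronic energy, from the separate molecules, where nothing else is named. Both energies and geometries come from OrbMol v2, a neural network potential. On that footing the saddle point carries a barrier of 20.7 kcal/mol, in electronic energy, above the separate molecules. The path was followed from a single starting conformer.

Next on the board comes free energy, with its low modes treated after Grimme. In that treatment each vibration's entropy lies between that of a harmonic oscillator and that of a free rotor, the softer the vibration the closer to the rotor, while zero-point energy and enthalpy stay harmonic. On the scale of free energy (low modes treated after Grimme, 298 K, 1 atm), the barrier counted from the isolated molecules stands 15.6 kcal/mol above its value in electronic energy. The saddle point now carries a barrier of 36.3 kcal/mol, in free energy, above the separate molecules.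

From where do we count: from the molecules apart, or from the pair that the two partners form at the minimum on the reactant side? The electronic barrier is 6.3 kcal/mol higher from the complex of both partners than from the separated molecules. Written that way, the same saddle point has a barrier of 27.0 kcal/mol, in electronic energy, above the complex of the two partners. The free-energy entry beside it on our board is a barrier of 29.3 kcal/mol, in free energy, above the complex of the two partners. The potential mimics ωB97M-V/def2-TZVPD.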